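`CS/[CH:8]=[CH:7]/[CH:6]=[CH2:9].c1cc(C[CH:5]=[O:2])ccn1`

What does the methylthio group on C8 do in `CS/[CH:8]=[CH:7]/[CH:6]=[CH2:9].c1cc(C[CH:5]=[O:2])ccn1>>CS[C@H:8]1[CH:7]=[CH:6][CH2:9][C@@H:5](Cc2ccncc2)[O:2]1`, set beside the hydrogen member `[CH2:9]=[CH:6][CH:7]=[CH2:8].c1cc(C[CH:5]=[O:2])ccn1>>c1cc(C[C@@H:5]2[CH2:9][CH:6]=[CH:7][CH2:8][O:2]2)ccn1`?

Both members share the aldehyde: C5 is its carbon, O2 its oxygen, and C5 carries a methylene that leads to a pyridine ring. The diene has a bare methylene end at C9 in both members. At its other end stands C8, with C7 between C8 and C6. In the methylthio member C8 carries a sulfur atom, and that sulfur carries a methyl group; in the hydrogen member C8 carries a hydrogen. The change therefore sits directly on an atom that gains a bond. Two bonds form, C9-C5 and C8-O2, and a ring of six atoms closes. As drawn, C6-C7 rises to a double bond, while C7-C8, C9-C6 and C5-O2 each drop to a single bond. In the methylthio product, C8 is bonded to both sulfur and O2.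

What does the group on C8 do to the barrier, and what becomes of the bond at C8 at the transition state? For the energies, unless something else is named, an energy here is an electronic energy at ωB97M-V/def2-TZVP on geometries from B3LYP-D3(BJ)/def2-SVP in the gas phase and a barrier is counted from the separated molecules. In the calculation, going from the hydrogen member to the methylthio member lowers the barrier in electronic energy above the separated molecules at ωB97M-V/def2-TZVP//B3LYP-D3(BJ)/def2-SVP in the gas phase by 5.9 kcal/mol, from 23.7 kcal/mol to 17.8 kcal/mol. Beside this stands a second pair of barriers: the barrier in electronic energy above the separated molecules at B3LYP-D3(BJ)/def2-SVP in the gas phase for the methylthio member, 10.3 kcal/mol, is lower than that for the hydrogen member, 17.4 kcal/mol.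

Now the two transition states, each endo, with the reacting atoms in a ring of six atoms. Here by bond order is meant the Wiberg bond order in the IAO basis, at B3LYP-D3(BJ)/def2-SVP. The group stands on C8. The bond to ask about next is C8-O2. How far has it come? The share of its change in bond order that C8-O2 has made at the transition state of the methylthio member, 22%, is smaller than that at the transition state of the hydrogen member, 35%. The other new bond, C9-C5, closes at the methylene end of the diene. For this bond, the share of its change in bond order that C9-C5 has made at the transition state of the methylthio member, 63%, is larger than that at the transition state of the hydrogen member, 50%. Within the methylthio member, at the transition state of the methylthio member, C8-O2 is less advanced than C9-C5.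

What do the two bonds show as a pair? The mean share of their change in bond order that the two forming bonds have made at the transition state of the hydrogen member, 42%, and that at the transition state of the methylthio member, 42%, are about the same. How evenly do they change? The synchronicity at the transition state of the hydrogen member, 0.83, is larger than that at the transition state of the methylthio member, 0.51. Where on the path does each saddle point lie? The transition state is central in both members. And where does the step end? The reaction energy in electronic energy between the separate, relaxed molecules of the two sides at ωB97M-V/def2-TZVP//B3LYP-D3(BJ)/def2-SVP in the gas phase for the hydrogen member, -29.3 kcal/mol, and that for the methylthio member, -30.3 kcal/mol, are about the same.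

Does the share of its change in bond order that C8-O2 has made go along with the barrier here?

In this pair the lower barrier in electronic energy above the separated molecules at ωB97M-V/def2-TZVP//B3LYP-D3(BJ)/def2-SVP in the gas phase goes with the smaller share of its change in bond order that C8-O2 has made at the transition state.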